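In the reaction `CC(=O)[N-:8]/[N+:9](C)=[N:1]/C.C/[CH:3]=[CH:2]/[N+](=O)[O-]>>CC(=O)[N:8]1[N:9](C)[N:1](C)[C@@H:3](C)[C@@H:2]1[N+](=O)[O-]`, an acetyl group sits on N8, methyl groups sit on N9 and N1, a nitro group sits on C2 and a methyl group sits on C3. The step drawn here, read from left to right, is a 1,3-dipolar cycloaddition of an azimine to an alkene. The azimine `C/[N:1]=[N+:9](\C)[N-:8]C(C)=O` is an open chain of three nitrogen atoms: N8 carries the formal negative charge, N9 carries the formal positive charge, and N1 is joined to N9 by a double bond. The alkene `C/[CH:3]=[CH:2]/[N+](=O)[O-]` is nitropropene, drawn as the trans isomer, with a double bond between C2 and C3. The product `CC(=O)[N:8]1[C@@H:2]([N+](=O)[O-])[C@H:3](C)[N:1](C)[N:9]1C` is a triazolidine, a saturated ring of five atoms holding three nitrogens and two carbons. Two bonds are new on the product side: N1-C3, which joins the methyl-bearing nitrogen to the methyl-bearing carbon, and N8-C2, which joins the acetyl-bearing nitrogen to the nitro-bearing carbon. No bond is gone between any pair of atoms. N1-N9 drops to a single bond, and C3-C2 drops to a single bond. In the product, N8 and N9 bear no formal charge, and C2 and C3 are stereocentres, each bearing one hydrogen. Each reaction energy is taken between the separate, relaxed molecules of the two sides; the energies are electronic, in the gas phase; both levels are run on one set of geometries, from B3LYP-D3(BJ)/def2-SVP. From B3LYP/def2-SVP to B3LYP-D3(BJ)/def2-SVP this step's reaction energy goes from -35.8 kcal/mol to -46.5 kcal/mol; the shift is -10.7 kcal/mol. Over 232 counted steps of this class, the same change of level shifts the reaction energy by -9.4 kcal/mol in the median, by -10.9 kcal/mol to -7.8 kcal/mol in eight of ten; among those counted, this step lies inside that span. With a further step of this class in hand, the estimate of the reaction energy at B3LYP-D3(BJ)/def2-SVP is the value at B3LYP/def2-SVP less 9.4 kcal/mol, give or take 1.6 kcal/mol, as far as that span reaches from the median; the margin is on the shift between the two levels alone, not on how accurate either level is. Applied to this step, the rule turns -35.8 kcal/mol into -45.2 kcal/mol (less 9.4 kcal/mol), where B3LYP-D3(BJ)/def2-SVP gives -46.5 kcal/mol; 1.3 kcal/mol apart, inside the margin.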